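In `C[Si](C)(C)C[C@@H:3]([C:9]#[CH:2])[O:6][CH:1]=[CH2:7]>>C[Si](C)(C)C[CH:3]=[C:9]=[CH:2][CH2:7][CH:1]=[O:6]`, the bond to be made is C7-C2 and the bond to be broken is O6-C3. As drawn, from left to right, this step is a propargyl Claisen-type [3,3]-sigmatropic rearrangement to an allene. The reactant `[CH:2]#[C:9][C@H:3](C[Si](C)(C)C)[O:6][CH:1]=[CH2:7]` is an open-chain ether whose oxygen, O6, links two carbon fragments. On one side of O6 stands a vinyl group: C1 carries one hydrogen and is double-bonded to C7, a methylene end. On the other side stands C3, a stereocentre drawn with a defined configuration, which bears one hydrogen, a trimethylsilylmethyl group and an ethynyl group. Within the ethynyl group, C9 is the inner alkyne carbon, joined to C3, and C2 is the terminal carbon, carrying one hydrogen. The silicon atom is attached through a methylene group to C3 and stands outside the reacting atoms. The new bond C7-C2 joins the methylene end of the vinyl group to the terminal alkyne carbon, two atoms separated in the reactant by C1, O6, C3 and C9. O6-C3 breaks. C1-O6 rises to a double bond, and C7-C1 drops to a single bond. C3-C9 rises to a double bond, and C9-C2 goes from a triple to a double bond. At the saddle point, C3, O6, C1, C7, C2 and C9 form a ring of six atoms. The product `C[Si](C)(C)C[CH:3]=[C:9]=[CH:2][CH2:7][CH:1]=[O:6]` has an aldehyde group at C1 and an allene unit running through C3, C9 and C2, with C7 now a methylene link between C2 and C1. C3 bears no oxygen and keeps its hydrogen and its trimethylsilylmethyl group. Barriers from the reactant at its lowest located minimum, in electronic energy, in the gas phase, on geometries optimised at B3LYP-D3(BJ)/def2-SVP. 26.5 kcal/mol at B3LYP-D3(BJ)/def2-SVP, 30.8 kcal/mol at ωB97M-V/def2-TZVP: this step's barrier moves by +4.3 kcal/mol between the two. Eight of ten of the 112 steps of its class computed alike show a move between +4.0 kcal/mol and +6.5 kcal/mol, with a median of +4.7 kcal/mol: this step lies inside that span. Add the class's median to a barrier at B3LYP-D3(BJ)/def2-SVP: in eight of ten or more of these steps the sum lay within 1.8 kcal/mol of the barrier at ωB97M-V/def2-TZVP; on a next step of the class allow for as much. On this step itself 26.5 kcal/mol with the median added gives 31.2 kcal/mol, 0.4 kcal/mol from the 30.8 kcal/mol at ωB97M-V/def2-TZVP: within that allowance; with nothing added the two barriers lie 4.3 kcal/mol apart; this step is one of the 112 steps counted.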